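`C/[CH:6]=[CH:2]/[CH:4]=[CH2:5].C/[CH:1]=[CH:7]/C=O`

Let us start with the bonds. C5-C7 forms and C6-C1 forms; these are the two new bonds, and nothing is marked as breaking. You can read the partners off the drawings: the diene is `C/[CH:6]=[CH:2]/[CH:4]=[CH2:5]`, with C5 as its methylene end and a methyl group on C6, and the other molecule is `C/[CH:1]=[CH:7]/C=O`, where C7 carries the aldehyde group and C1 a methyl group. What else has to change? C5-C4 drops to a single bond, C2-C6 drops to a single bond, C7-C1 drops to a single bond, and C4-C2 rises to a double bond. What comes out is `C[C@H]1[C@@H](C)C=CC[C@@H]1C=O`, a carbocycle with two methyl groups and the aldehyde group on neighbouring carbons.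

At the saddle point the reacting atoms form a ring of six atoms, the approach is exo, and the diene is s-cis. That saddle point and the minima on both sides were optimised at B3LYP-D3(BJ)/def2-SVP in the gas phase; every other level you will meet today is a single point on those structures.

Now the questions. How high is the climb? How does the number differ when another level is put on the same structures? Before any energy, you need the convention: unless something else is named, an energy here is an electronic energy at B3LYP-D3(BJ)/def2-SVP in the gas phase, and a barrier is counted from the separated molecules.

For the geometry's own level the calculation finds a barrier in electronic energy above the separated molecules at B3LYP-D3(BJ)/def2-SVP in the gas phase that comes to 13.2 kcal/mol. On the product side stands a reaction energy in electronic energy between the separate, relaxed molecules of the two sides at B3LYP-D3(BJ)/def2-SVP in the gas phase that comes to -37.5 kcal/mol.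

Take the levels one name at a time. Next on our list is a barrier in electronic energy above the separated molecules at B3LYP-D3(BJ)/def2-TZVP//B3LYP-D3(BJ)/def2-SVP in the gas phase that comes to 17.5 kcal/mol. What is the shift? Set against B3LYP-D3(BJ)/def2-SVP, B3LYP-D3(BJ)/def2-TZVP//B3LYP-D3(BJ)/def2-SVP raises the barrier, counted from the separated molecules, by 4.3 kcal/mol, both in electronic energy in the gas phase. The reaction energy that goes with it is a reaction energy in electronic energy between the separate, relaxed molecules of the two sides at B3LYP-D3(BJ)/def2-TZVP//B3LYP-D3(BJ)/def2-SVP in the gas phase that comes to -29.1 kcal/mol.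

Then comes a barrier in electronic energy above the separated molecules at PBE0-D3(BJ)/def2-TZVP//B3LYP-D3(BJ)/def2-SVP in the gas phase that comes to 14.4 kcal/mol. As for its shift, set against B3LYP-D3(BJ)/def2-SVP, PBE0-D3(BJ)/def2-TZVP//B3LYP-D3(BJ)/def2-SVP raises the barrier, counted from the separated molecules, by 1.2 kcal/mol, both in electronic energy in the gas phase.

Now the two single points that share one name. You get a barrier in electronic energy above the separated molecules at ωB97X-D/def2-SVP//B3LYP-D3(BJ)/def2-SVP in the gas phase that comes to 16.8 kcal/mol. Beside it you can write a barrier in electronic energy above the separated molecules at ωB97X-D/def2-TZVP//B3LYP-D3(BJ)/def2-SVP in the gas phase that comes to 20.8 kcal/mol. For these two, set against B3LYP-D3(BJ)/def2-SVP, ωB97X-D/def2-SVP//B3LYP-D3(BJ)/def2-SVP raises the barrier, counted from the separated molecules, by 3.6 kcal/mol, both in electronic energy in the gas phase, and set against B3LYP-D3(BJ)/def2-SVP, ωB97X-D/def2-TZVP//B3LYP-D3(BJ)/def2-SVP raises the barrier, counted from the separated molecules, by 7.6 kcal/mol, both in electronic energy in the gas phase.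

One level is left, and for it the computed result is a barrier in electronic energy above the separated molecules at ωB97M-V/def2-TZVP//B3LYP-D3(BJ)/def2-SVP in the gas phase that comes to 19.6 kcal/mol. And where does that stand against our starting number? Set against B3LYP-D3(BJ)/def2-SVP, ωB97M-V/def2-TZVP//B3LYP-D3(BJ)/def2-SVP raises the barrier, counted from the separated molecules, by 6.4 kcal/mol, both in electronic energy in the gas phase. Outside that comparison, ωB97M-V/def2-TZVP, which benchmarks usually find more accurate, gives this step a reaction energy of -39.8 kcal/mol on the same geometries.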